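In the reaction as drawn, `C[C:5]#[C:1]C.C[B:2](C)[Br:3]>>C/[C:5](=[C:1](\C)[Br:3])[B:2](C)C`, each of the alkyne carbons C5 and C1 carries one methyl group, and B2 carries two methyl groups and Br3. The step drawn here, read from left to right, is a haloboration of an alkyne, boron and the halogen adding to one side over four centres. On the left stand a symmetrical internal alkyne with a chain of four carbons, `C[C:5]#[C:1]C`, and bromodimethylborane, `C[B:2](C)[Br:3]`. On the right stands a single molecule, the alkenylborane `C[B:2](C)/[C:5](C)=[C:1](/C)[Br:3]`. Two bonds are new on the product side: C5-B2 forms and C1-Br3 forms. One bond is gone: B2-Br3 breaks, and Br3 passes from B2 to C1. C5-C1, drawn as a triple bond in the alkyne, is drawn as a double bond in the product. Across that double bond, B2 and Br3 stand on one side and the two methyl groups on the other. In the product, B2 has three carbon neighbours: its two methyl carbons and C5. All energies are electronic energies in the gas phase; reaction energies are differences between the separate, relaxed molecules of the two sides; only the level of the energy changes: the geometries are those of B3LYP-D3(BJ)/def2-SVP. For this step the calculation gives a reaction energy of -12.4 kcal/mol at B3LYP-D3(BJ)/def2-SVP and of -9.6 kcal/mol at B3LYP-D3(BJ)/def2-TZVP: a shift of +2.8 kcal/mol. In this class, with 62 steps counted, the shift has its median at +3.1 kcal/mol; +2.4 kcal/mol to +4.0 kcal/mol holds eight of ten; among those counted, this step lies inside that span. For a further step in this class, the class's rule gives its reaction energy at B3LYP-D3(BJ)/def2-TZVP as the one at B3LYP-D3(BJ)/def2-SVP plus 3.1 kcal/mol, usually to within 0.9 kcal/mol, that span's farthest reach from its median; such a margin covers the move from one level to the other and says nothing of the error left at the second. For this step the rule yields -12.4 kcal/mol plus 3.1 kcal/mol, that is -9.3 kcal/mol, against -9.6 kcal/mol at B3LYP-D3(BJ)/def2-TZVP; 0.3 kcal/mol apart, inside the margin.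

How often such an estimate holds was counted on some computed cases of the class; for further cases it may hold less often.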